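Begin at the reactant end of the path, with both partners as drawn and every bond still in place. Here is the step you are going to follow: `C1C[C:7](=[O+:1][O-:4])C1.N#CCC[SH:3]>>N#CCC[S:3][C:7]1([O:1][OH:4])CCC1`. The step drawn here, read from left to right, is an addition of the S-H bond of a single thiol molecule across a carbonyl oxide, computed in the gas phase.

Take the left side apart. The first molecule, `[O-:4][O+:1]=[C:7]1CCC1`, holds a four-membered ring of carbon atoms. One ring carbon, C7, is double-bonded to O1, which carries a formal positive charge, and O1 is bonded to O4, which carries a formal negative charge. The second molecule, `N#CCC[SH:3]`, has a cyano group at one end of a chain of two methylene groups and sulfur at the other; that sulfur, S3, holds the hydrogen H3.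

Now read the right side, `N#CCC[S:3][C:7]1([O:1][OH:4])CCC1`. C7 carries S3 and O1, O1 is bonded to O4, and O4 carries the former H3. The formal charges are gone. So, reading the drawing, C7-S3 forms, O4-H3 forms and S3-H3 breaks, while C7-O1 drops to a single bond. That makes two bonds that form and one that breaks, with H3 passing from S3 to O4.

You have two things to ask as you walk this path: where the transition state stands, and how the bonds move relative to one another. First, two conventions. What follows is electronic energy at B3LYP-D3(BJ)/def2-SVP in the gas phase, with each barrier counted from the complex of the two partners, wherever nothing else is named. Bond orders are Wiberg bond orders in the IAO basis and charges are IAO charges.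

Where does the transition state lie, then? The transition state lies at 24% of the stretch of the path in which the bonds change. The path runs in one stage.

How high is the barrier? The calculation finds a barrier of 1.6 kcal/mol above the complex of the two partners, in electronic energy at B3LYP-D3(BJ)/def2-SVP in the gas phase. Right beside it stands a barrier of 3.6 kcal/mol above the complex of the two partners, in electronic energy at ωB97M-V/def2-TZVP//B3LYP-D3(BJ)/def2-SVP in the gas phase.

Now go to the atoms themselves: read C7 against S3, then H3 against O4 and against S3. 24% into the stretch of the path in which the bonds change, the electronic energy at B3LYP-D3(BJ)/def2-SVP in the gas phase stands at 1.6 kcal/mol above the complex of the two partners; C7-S3 is 2.69 Å long (bond order 0.22), O4-H3 is 1.56 Å long (0.22), S3-H3 is 1.46 Å long (0.75).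

How far have the forming and breaking bonds come at the transition state? At the transition state the three forming and breaking bonds stand, on average, at 20% of their change in bond order; under 40% counts as early and over 60% as late, so it is early; the per cent of the stretch measures something else, the place on the way.

Do O4-H3 and S3-H3 change one after the other, or as a pair? Along the path O4-H3 and S3-H3 change together. At the transition state, O4-H3 and S3-H3 are about equally far along.

And C7-S3, the new bond at the ring carbon? C7-S3 reaches half of its change at 39% of the stretch of the path in which the bonds change.

Walk on along the path and return to the same atoms: C7 with S3, H3 with O4, H3 with S3. 96% into the stretch of the path in which the bonds change, the electronic energy at B3LYP-D3(BJ)/def2-SVP in the gas phase stands at 29.3 kcal/mol below the complex of the two partners; C7-S3 is 1.98 Å long (bond order 0.88), O4-H3 is 0.99 Å long (0.78), S3-H3 is 2.18 Å long (0.10). At 96% of that stretch the path is not yet at its end: the energy there lies 4.9 kcal/mol above the minimum at the product end of the path. The calculation gives a -34.2 kcal/mol reaction energy between the minima at the two ends of the path, in electronic energy at B3LYP-D3(BJ)/def2-SVP in the gas phase.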